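Student: How much does the barrier of this step depend on the level of theory I pick?

Tutor: Let us read the structures before any energy. The reacting carbons in `C[C:6]1=[CH:1][CH2:9][C:5](c2ccc(C(F)(F)F)cc2)=[CH:10][CH2:11]1>>C[c:6]1[cH:1][cH:9][c:5](-c2ccc(C(F)(F)F)cc2)[cH:10][cH:11]1.[H][H]` are C9 and C11, the two methylene carbons of the ring. C9 carries H9, and C11 carries H11. Next to C9 stand C1 and C5, and C5 bears a phenyl ring with a trifluoromethyl group at its para position. Next to C11 stand C6 and C10, and C6 bears the methyl group. C1 and C10 each carry a single hydrogen and no substituent. The ring has six carbons, and C5 and C6 lie across it from each other.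

The step drawn here, read from left to right, is a loss of dihydrogen from a cyclohexa-1,4-diene to an arene.

Among the bonds to hydrogen, H9-C9 breaks, C11-H11 breaks, and H9-H11 forms. The methyl group stays on C6 and the substituted phenyl ring stays on C5 in the product. The saddle point and the minima on both sides were optimised at B3LYP-D3(BJ)/def2-SVP. Every other level in this answer is a single point on those geometries. So what does going from that level to each of the others do to the barrier? How high does the barrier then stand at each level? And what reaction energy belongs to each?

What follows is electronic energy at B3LYP-D3(BJ)/def2-SVP in the gas phase wherever nothing else is named, with each barrier counted from the reactant at its lowest located minimum.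

Begin with the level that keeps the basis set: in electronic energy in the gas phase, the change from B3LYP-D3(BJ)/def2-SVP to B3LYP/def2-SVP//B3LYP-D3(BJ)/def2-SVP raises the barrier, counted from the reactant at its lowest located minimum, by 2.3 kcal/mol. Moving on to levels that differ in both functional and basis set, in electronic energy in the gas phase, the change from B3LYP-D3(BJ)/def2-SVP to M06-2X/def2-TZVP//B3LYP-D3(BJ)/def2-SVP raises the barrier, counted from the reactant at its lowest located minimum, by 4.7 kcal/mol. Next, in electronic energy in the gas phase, the change from B3LYP-D3(BJ)/def2-SVP to PBE0-D3(BJ)/def2-TZVP//B3LYP-D3(BJ)/def2-SVP moves the barrier, counted from the reactant at its lowest located minimum, by 0.0 kcal/mol, which counts as about the same. Last in the row, in electronic energy in the gas phase, the change from B3LYP-D3(BJ)/def2-SVP to ωB97M-V/def2-TZVP//B3LYP-D3(BJ)/def2-SVP raises the barrier, counted from the reactant at its lowest located minimum, by 3.7 kcal/mol.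

With those shifts in hand, take the barriers themselves, level by level, in the same order. The barrier in electronic energy above the reactant at its lowest located minimum in the gas phase, always with the saddle point and the minima on both sides as optimised at B3LYP-D3(BJ)/def2-SVP, comes to 46.3 kcal/mol at B3LYP-D3(BJ)/def2-SVP, 48.6 kcal/mol at B3LYP/def2-SVP, 51.0 kcal/mol at M06-2X/def2-TZVP, 46.3 kcal/mol at PBE0-D3(BJ)/def2-TZVP and 50.0 kcal/mol at ωB97M-V/def2-TZVP.

One question remains: what separates the two sides of the drawn equation? The step carries a reaction energy of -0.4 kcal/mol in electronic energy between the separate, relaxed molecules of the two sides at B3LYP-D3(BJ)/def2-SVP in the gas phase. Beside it stands a reaction energy of -1.7 kcal/mol in electronic energy between the separate, relaxed molecules of the two sides at B3LYP/def2-SVP//B3LYP-D3(BJ)/def2-SVP in the gas phase. Next comes a reaction energy of 0.8 kcal/mol in electronic energy between the separate, relaxed molecules of the two sides at M06-2X/def2-TZVP//B3LYP-D3(BJ)/def2-SVP in the gas phase, and after it a reaction energy of 2.6 kcal/mol in electronic energy between the separate, relaxed molecules of the two sides at PBE0-D3(BJ)/def2-TZVP//B3LYP-D3(BJ)/def2-SVP in the gas phase. The last value is a reaction energy of 2.0 kcal/mol in electronic energy between the separate, relaxed molecules of the two sides at ωB97M-V/def2-TZVP//B3LYP-D3(BJ)/def2-SVP in the gas phase.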